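On the reacting atoms of `CC[C:5](C)=[C:6]=O.C1C[CH:9]=[CH:7]1>>CC[C@:5]1(C)[C:6](=O)[C@@H:7]2CC[C@H:9]12`, as drawn: C5 carries an ethyl group and a methyl group, C6 carries an oxygen and no hydrogen, and C7 and C9 each carry one hydrogen and one ring methylene. The step drawn here, read from left to right, is a [2+2] cycloaddition of a ketene with an alkene to a cyclobutanone.

The ketene `CC[C:5](C)=[C:6]=O` has a run of three heavy atoms joined by two double bonds: C5 to C6, and C6 to its oxygen. The partner `[CH:9]1=[CH:7]CC1` is a four-membered carbon ring. C7 and C9 are joined by the ring's double bond, and the other two ring atoms are methylene groups bonded to each other, one attached to C7 and one to C9.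

Two bonds form: C5-C9 and C6-C7. Each links an atom of the ketene to an atom of the ring. C5-C6 drops to a single bond, and C7-C9 drops to a single bond. The carbon-oxygen double bond on C6 is drawn on both sides of the arrow, and so is the bond between the two methylene groups. The ethyl and methyl groups stay on C5, and each hydrogen stays on its carbon.

New in `CC[C@:5]1(C)[C:6](=O)[C@@H:7]2CC[C@@H:9]21` is a second four-membered ring, made of C5, C6, C7 and C9, which shares C7-C9 with the original ring. C6 is now a ring ketone carbon, bonded to C5, C7 and oxygen. C5 has four carbon neighbours, and C7 and C9 each have three carbon neighbours and one hydrogen. The product is drawn with a defined configuration at C5, C7 and C9.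

The geometries come from B3LYP-D3(BJ)/def2-SVP; the barriers, electronic energies in the gas phase, count from the separated molecules. Between B3LYP-D3(BJ)/def2-SVP and ωB97M-V/def2-TZVP this step's barrier moves by +4.9 kcal/mol: from 14.9 kcal/mol to 19.8 kcal/mol. The 86 steps of its class computed alike show +5.5 kcal/mol in the median for that change, eight of ten between +4.8 kcal/mol and +6.7 kcal/mol: this step lies inside that span. Add the class's median to a barrier at B3LYP-D3(BJ)/def2-SVP: in eight of ten or more of these steps the sum lay within 1.2 kcal/mol of the barrier at ωB97M-V/def2-TZVP; on a next step of the class allow for as much. For this step the sum is 20.4 kcal/mol and the barrier at ωB97M-V/def2-TZVP 19.8 kcal/mol: 0.6 kcal/mol apart, within the allowance.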